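`CC[N+:10](=[CH2:3])[C-:7](C)[CH:5]=[C:1](C)[CH3:4]`

In the drawn reactant, the reacting carbons are C3 and C4. C3 is the methylene end, doubly bonded to N10, a nitrogen that bears a positive formal charge and an ethyl group. C4 is a methyl carbon on C1, and C1 bears a second methyl group. The step as drawn is `CC[N+:10](=[CH2:3])[C-:7](C)[CH:5]=[C:1](C)[CH3:4]>>CC[N:10]([CH3:3])/[C:7](C)=[CH:5]\[C:1](C)=[CH2:4]`. As drawn, from left to right, this step is a [1,6] shift of hydrogen from a methyl group, cis to the dipole on the far carbon of the vinyl group, to the methylene end of a vinyl azomethine ylide, giving an N-methyl-1-aminodiene. The reactant is an overall neutral molecule with two formal charges: plus on N10 and minus on C7, which bears a methyl group and is bonded to the vinyl carbon C5. The product is a neutral amine with no formal charges, in which N10 is bonded to the diene carbon C7. The hydrogen H4 changes carbons: the H4-C4 bond breaks and the H4-C3 bond forms. C3 is now the carbon of the methyl group on N10, and N10-C3 drops to a single bond. C4 is now a methylene end, as C4-C1 rises to a double bond. C1-C5 drops to a single bond, and C5-C7 rises to a double bond. The four carbons C4, C1, C5 and C7 make up the diene of the product. Across the C5-C7 double bond, the drawing places N10 and C1 cis. The geometries, the harmonic frequencies and the energies all come from one level, B3LYP-D3(BJ)/def2-SVP in the gas phase; in this class one molecule becomes another; for both reaction energies the reactant side's energy is taken off the product side's: a difference between the reactant and the product, each at its lowest located minimum. The correction of this step is +0.5 kcal/mol: its reaction energy is -19.3 kcal/mol in electronic energy and -18.8 kcal/mol with zero-point energy. Every vibration keeps some energy even at absolute zero, its zero-point energy, and the correction is the change of that energy; no molecule is gained or lost here, so the correction reflects stiffer or softer vibrations, not more or fewer of them. For the 17,607 computed steps of whatever class in which one molecule becomes another, the largest with 26 non-hydrogen atoms, the corrections have their median at 0.0 kcal/mol; -0.9 kcal/mol to +1.9 kcal/mol holds four in five; for any such step of a class not counted here the rule by the count of molecules lets the electronic reaction energy stand as the estimate; margin 1.9 kcal/mol. In this class by itself 127 steps are counted: a median correction of +1.0 kcal/mol, with four in five from +0.6 kcal/mol to +1.6 kcal/mol; this step lies under that range. For a further step of the class: add 1.0 kcal/mol to its electronic reaction energy to obtain the one with zero-point energy; margin 0.6 kcal/mol, that range's farthest reach from its median, which covers at least four in five of the counted steps; the two margins come from how far the corrections scatter; the error of the level itself is in neither; 0.6 kcal/mol on a median correction of 1.0 kcal/mol: more than half: what the class adds for a further step is the direction of the correction more than a number. On this step the rule by the count of molecules adds nothing: -19.3 kcal/mol against -18.8 kcal/mol computed, 0.5 kcal/mol apart, inside the count's margin of 1.9 kcal/mol. The class's rule, worked likewise: -19.3 kcal/mol plus 1.0 kcal/mol gives -18.3 kcal/mol, and that lies 0.5 kcal/mol from the computed -18.8 kcal/mol, inside the class's margin of 0.6 kcal/mol; here the two rules come equally near; a step beyond the end of the class's range that lies nearer the median can still lie inside the class's margin, which is that range's longer side.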